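Reading the groups off `CC(C)C[C:9]1=[CH:7][CH2:4][C:3](=[O:1])[C@@H:2]1C>>CC(C)C/[C:9]([CH:7]=[CH2:4])=[CH:2]\C.[C-:3]#[O+:1]`: the carbonyl carbon C3 has C2 on one side and C4 on the other, C2 carries a methyl group and one hydrogen, C4 carries two hydrogens, and C2 is the stereocentre of the ketone as drawn. As drawn, from left to right, this step is a cheletropic loss of carbon monoxide from a cyclic ketone to a diene.

The ketone is a five-membered ring that holds one carbon-carbon double bond. Going round it, C3 is bonded to C2, C2 to C9, C9 doubly to C7, C7 to C4, and C4 back to C3. C9 bears the isobutyl group and no hydrogen, and C7 bears one hydrogen. The carbonyl carbon and the alkene carbons share no bond: C2 and C4 stand between them.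

Two bonds break, C4-C3 and C2-C3. These are the two ring bonds of C3, so the carbonyl group leaves the ring as one unit with O1 still on it. C3-O1, a double bond in the ketone, rises to the triple bond of `[C-:3]#[O+:1]`, drawn with a formal minus charge on C3 and a formal plus charge on O1. No bond forms between atoms that were unbonded in the ketone; the other three changes sit on bonds of the old ring. C4-C7 rises to a double bond, C9-C2 rises to a double bond, and C7-C9 drops to a single bond. The ring is gone in `[CH2:4]=[CH:7]/[C:9](=[CH:2]/C)CC(C)C`, an open chain with the diene running C4, C7, C9, C2. C4 is a terminal methylene, and C2, with its methyl group and one hydrogen, is no longer a stereocentre. The isobutyl group stays on C9, and no hydrogen moves.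

In this class one molecule passes through the saddle point; level, geometries and harmonic frequencies: B3LYP-D3(BJ)/def2-SVP, gas phase; both barriers count from the reactant at its lowest located minimum. Added here is the change in zero-point energy, the energy that a molecule's vibrations keep even at absolute zero. The barrier goes from 53.9 kcal/mol in electronic energy to 51.4 kcal/mol with zero-point energy: by -2.5 kcal/mol. 383 reactions counted for the class: a median correction of -2.5 kcal/mol, four in five between -2.8 kcal/mol and -2.3 kcal/mol. What to try on a further reaction of the class: take off 2.5 kcal/mol, allow a margin of 0.3 kcal/mol; at least four cases in five stayed inside that. 53.9 kcal/mol less 2.5 kcal/mol leaves 51.4 kcal/mol; computed: 51.4 kcal/mol; the gap, 0.0 kcal/mol, lies inside the margin.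

How often such an estimate holds was counted on some computed cases of the class; for further cases it may hold less often.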